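Which groups sit on the reacting atoms, and which atoms are joined to which? The reaction as drawn is `C[C:1](=O)[N:3](C)/[CH:6]=[N:2]/c1ccoc1>>C[C:1](=O)[N:2](c1ccoc1)/[CH:6]=[N:3]/C`.

As drawn, from left to right, this step is a 1,3-shift of an acyl group between the two nitrogens of an amidine.

What does the acyl carbon carry? C1 is the carbonyl carbon of an acetyl group. It bears a methyl group and a doubly bonded oxygen, and its third bond runs to N3. This acetyl group is the one acyl group in the reactant.

What sits on the two nitrogens? N3 has three single bonds: one to C1, one to a methyl group and one to C6. It carries no hydrogen. N2 has a double bond to C6 and a single bond to a furan ring. That ring has five members, four carbons and one oxygen, and the ring carbon joined to N2 has no bond to the ring oxygen.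

What links the nitrogens? C6 bears one hydrogen and stands between them, with a single bond to N3 and a double bond to N2. The atoms N3, C6 and N2 thus form a chain of three, and C1 is attached at its N3 end.

Which bonds change? C1-N3 breaks and C1-N2 forms. N3-C6 rises to a double bond, and C6-N2 drops to a single bond. All four bonds lie among C1, N2, N3 and C6, and the furan ring and both methyl groups keep their bonds.

What is new in the product? The acetyl group stands on N2, which now has three single bonds: to the acetyl carbon, to the furan ring and to C6. N3 bears its methyl group and a double bond to C6, and C6 keeps its hydrogen.

In this class one molecule passes through the saddle point; level, geometries and harmonic frequencies: B3LYP-D3(BJ)/def2-SVP, gas phase; both barriers count from the reactant at its lowest located minimum. The energy that vibrations keep at absolute zero, the zero-point energy, differs between starting point and saddle point: that difference is added. This reaction's barrier: 41.1 kcal/mol in electronic energy, 39.0 kcal/mol with zero-point energy; the correction is -2.1 kcal/mol. Four in five of 59 counted reactions of the class show a correction from -2.0 kcal/mol to -1.4 kcal/mol, median -1.7 kcal/mol. For a further reaction of the class: its electronic barrier less 1.7 kcal/mol, margin 0.3 kcal/mol: enough in at least four of five counted reactions. 41.1 kcal/mol less 1.7 kcal/mol leaves 39.4 kcal/mol; computed: 39.0 kcal/mol; the gap, 0.4 kcal/mol, lies outside the margin.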